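Look at the reactant with me, `CC(=O)[C@@H:5]([CH:2]=[CH2:3])[O:9][C:1](C)=[CH2:4]`, and start with what hangs on the reacting atoms. C5 is the busy carbon: it carries an acetyl group, the vinyl group made of C2 and C3, and the ether oxygen O9. On the other side of O9 stands C1, which bears a methyl group and the terminal methylene C4. What do you have, then? An allyl unit and a vinyl unit joined through one oxygen, with two methylene ends, C3 and C4.

Now read the product, `CC(=O)/[CH:5]=[CH:2]\[CH2:3][CH2:4][C:1](C)=[O:9]`, against it. C4-C3 forms, and O9-C5 breaks. C1-O9 rises to a double bond, which gives a new methyl ketone, and C5-C2 rises to a double bond next to the acetyl group. C4-C1 drops to a single bond, and C2-C3 drops to a single bond. At the saddle point the reacting atoms form a ring of six atoms, in a chair shape, with the carbonyl of the acetyl group on C5 turned s-cis to the forming C5-C2 double bond. That saddle point and the minima on both sides of it were optimised at B3LYP-D3(BJ)/def2-SVP; every other level in today's case is a single point on those geometries.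

Here is what is open. How high is the barrier of this step, and how far does that number differ from one level to the next? To speak of energies you need a convention, and it is this: what follows is electronic energy at B3LYP-D3(BJ)/def2-SVP in the gas phase wherever nothing else is named, with each barrier counted from the reactant at its lowest located minimum.

Take the shifts one by one, beginning with the geometry's own functional on another basis set. Set against B3LYP-D3(BJ)/def2-SVP, B3LYP-D3(BJ)/def2-TZVP//B3LYP-D3(BJ)/def2-SVP moves the barrier, counted from the reactant at its lowest located minimum, by 0.1 kcal/mol, which counts as about the same, both in electronic energy in the gas phase. Then come two levels that share one functional. Set against B3LYP-D3(BJ)/def2-SVP, M06-2X/6-31G(d)//B3LYP-D3(BJ)/def2-SVP raises the barrier, counted from the reactant at its lowest located minimum, by 7.8 kcal/mol, both in electronic energy in the gas phase. On the second of the two basis sets, set against B3LYP-D3(BJ)/def2-SVP, M06-2X/def2-TZVP//B3LYP-D3(BJ)/def2-SVP raises the barrier, counted from the reactant at its lowest located minimum, by 9.2 kcal/mol, both in electronic energy in the gas phase. What about the next name in the row? Set against B3LYP-D3(BJ)/def2-SVP, PBE0-D3(BJ)/def2-TZVP//B3LYP-D3(BJ)/def2-SVP raises the barrier, counted from the reactant at its lowest located minimum, by 3.6 kcal/mol, both in electronic energy in the gas phase. One level remains. Set against B3LYP-D3(BJ)/def2-SVP, ωB97X-D/6-311+G(d,p)//B3LYP-D3(BJ)/def2-SVP raises the barrier, counted from the reactant at its lowest located minimum, by 6.7 kcal/mol, both in electronic energy in the gas phase.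

And the barriers themselves? Write this line in your notes: on the geometries optimised at B3LYP-D3(BJ)/def2-SVP, the saddle point's and those of the minima on both sides, the barrier in electronic energy above the reactant at its lowest located minimum in the gas phase comes to 24.1 kcal/mol at B3LYP-D3(BJ)/def2-SVP, 24.2 kcal/mol at B3LYP-D3(BJ)/def2-TZVP, 31.9 kcal/mol at M06-2X/6-31G(d), 33.3 kcal/mol at M06-2X/def2-TZVP, 27.7 kcal/mol at PBE0-D3(BJ)/def2-TZVP and 30.8 kcal/mol at ωB97X-D/6-311+G(d,p).

Where does the product lie against the reactant? At the geometry's own level the calculation finds a reaction energy in electronic energy between the separate, relaxed molecules of the two sides at B3LYP-D3(BJ)/def2-SVP in the gas phase that comes to -23.2 kcal/mol. Next in the same order stands a reaction energy in electronic energy between the separate, relaxed molecules of the two sides at B3LYP-D3(BJ)/def2-TZVP//B3LYP-D3(BJ)/def2-SVP in the gas phase that comes to -22.0 kcal/mol. For the pair with the shared functional you get a reaction energy in electronic energy between the separate, relaxed molecules of the two sides at M06-2X/6-31G(d)//B3LYP-D3(BJ)/def2-SVP in the gas phase that comes to -20.9 kcal/mol. Its partner has a reaction energy in electronic energy between the separate, relaxed molecules of the two sides at M06-2X/def2-TZVP//B3LYP-D3(BJ)/def2-SVP in the gas phase that comes to -18.8 kcal/mol. The single point that comes fifth yields a reaction energy in electronic energy between the separate, relaxed molecules of the two sides at PBE0-D3(BJ)/def2-TZVP//B3LYP-D3(BJ)/def2-SVP in the gas phase that comes to -22.3 kcal/mol. The row closes with a reaction energy in electronic energy between the separate, relaxed molecules of the two sides at ωB97X-D/6-311+G(d,p)//B3LYP-D3(BJ)/def2-SVP in the gas phase that comes to -23.8 kcal/mol.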